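Which bonds have to be made and which broken in this reaction: `CC[N:8]=[N+:3]=[N-:7].C1COC(C[C:2]#[CH:9])O1>>CC[n:8]1[n:3][n:7][c:2](CC2OCCO2)[cH:9]1`?

As drawn, from left to right, this step is a 1,3-dipolar cycloaddition of an azide to an alkyne.

Two bonds have to be made, N8-C9 and N7-C2, and none has to be broken. Now read the two molecules. The azide is a chain of three nitrogens: N8 carries an ethyl group, N3 in the middle has a formal positive charge, and N7 at the end has a formal negative charge. And the other partner? It is a terminal alkyne: C9 carries one hydrogen, and C2 carries a methylene group, whose other bond runs to the carbon between the two oxygens of a five-membered dioxolane ring. What do you get? A triazole, a five-membered ring of N8, N3, N7, C2 and C9, in which C9 stands between N8 and C2. The formal charges on N3 and N7 are gone in this product. Drawn as a triple bond in the alkyne, C9-C2 is a ring bond here, and N8-N3 and N3-N7, both drawn double in the azide, are ring bonds too.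

Barriers are told in electronic energy, at B3LYP-D3(BJ)/def2-SVP; nothing was optimised in a solvent model: the gas-phase geometries are kept, and the energy in such a model is computed on them as they are; the zero of every barrier is the separated molecules. The barrier of this step is 14.7 kcal/mol in the gas phase, 16.4 kcal/mol in a conductor-like polarizable continuum model of acetonitrile, and the shift is +1.7 kcal/mol. Across the 486 steps counted in this class, this change of medium moves the barrier by +2.0 kcal/mol in the median; +1.0 kcal/mol to +3.1 kcal/mol covers eight of ten steps; this step is one of the counted; it lies within that span. For a further step that belongs to this class, to get the barrier in the conductor-like model of acetonitrile, add 2.0 kcal/mol to the one in the gas phase; the margin that goes with the estimate is 1.1 kcal/mol, the farthest that the span runs from its median; the margin is on the shift alone, not on how true the continuum model is; more than half of the median shift is margin here (1.1 kcal/mol of 2.0 kcal/mol): the direction carries to a further step, the size much less so. This step's barrier by the rule is 14.7 kcal/mol plus 2.0 kcal/mol, which is 16.7 kcal/mol, while the conductor-like model of acetonitrile gives 16.4 kcal/mol, and that leaves 0.3 kcal/mol, inside the margin; without the 2.0 kcal/mol of the rule the gap is 1.7 kcal/mol.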